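The bonds at stake in `c12c(ncn2[C@H]2[C@H](O)[C@@H]([C@@H](C[N:3]3CCC[C@H]3CCN)O2)O)c(ncn1)N.[Br:9][CH2:6]C=C>>C=C[CH2:6][N@@+:3]1(C[C@H]2O[C@@H](n3cnc4c(N)ncnc43)[C@H](O)[C@@H]2O)CCC[C@H]1CCN.[Br-:9]` are two: N3-C6 forms and C6-Br9 breaks. In the substrate N3 carries three carbon neighbours; in the product it carries four and a formal positive charge, and Br9 stands alone as bromide. C6 is the methylene carbon of the allyl bromide, and the double bond beside it is drawn on both sides. As drawn, the step is a substitution of halide by a tertiary amine.

What stands open? How high is the saddle point between these two sides, in which kind of energy is that height quoted, and from which zero is it counted? Each number below belongs to one and the same saddle point.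

The height comes first: the scale is gas-phase electronic energy, from the isolated molecules, except where stated. The neural network potential OrbMol v2 supplied energies and structures. With that convention this step has a barrier of 20.2 kcal/mol, in electronic energy, above the separate molecules. The path was followed from a single initial conformer.

Does the number change with the kind of energy? The next kind here is free energy, with its low modes treated after Grimme. That treatment places each vibration between an oscillator and a free rotor, nearer the rotor the softer the vibration. Free energy (low modes after Grimme, 1 atm and 298 K) instead of electronic energy raises the barrier measured from the separate molecules by 15.9 kcal/mol. The step now has a barrier of 36.1 kcal/mol, in free energy, above the separated molecules.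

And the zero of the count? The two molecules can be taken apart, as so far, or as the pair that they form. For that pair the step has a barrier of 28.2 kcal/mol, in electronic energy, above the partners' complex. Counting from the two partners' complex instead of the separate molecules puts 8.0 kcal/mol on the electronic barrier. In free energy the same pair gives a barrier of 30.4 kcal/mol, in free energy, above the complex of both partners. The potential approximates ωB97M-V/def2-TZVPD.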